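In `C=[C:7]([C:2](=O)[NH2:3])/[CH:9]=[CH:1]\N>>O=[C:2]=[NH:3].C=[C:7]=[CH:9][CH2:1]N`, C1-H3 has to be made, and N3-H3 and C2-C7 have to be broken. A carbon-hydrogen bond forms, a carbon-carbon bond breaks, a hydrogen-nitrogen bond breaks, a carbon-carbon single bond becomes a double bond, a carbon-nitrogen single bond becomes a double bond and a carbon-carbon double bond becomes a single bond: this step and the other members of its class, steps that start from one molecule, taken from two public data sets and computed anew, share this pattern of bonds. The sorting looks at the changing bonds and at which of them share an atom, at nothing beyond in the molecule; the members hold up to 10 non-hydrogen atoms. The reactant is a primary amide whose carbonyl carbon C2 is bonded to C7 of a diene, drawn as a chain of four carbons. C2 bears the carbonyl oxygen and N3, and N3 bears two hydrogens, one of them H3. C7 bears a terminal methylene group through a double bond, and a single bond joins it to C9. C9 carries one hydrogen and is double-bonded to C1. C1 carries one hydrogen and the amino group, and that group and C7 are drawn on the same side of the C9-C1 double bond. C2-N3 rises to a double bond, C7-C9 rises to a double bond, and C9-C1 drops to a single bond. The products are isocyanic acid, in which C2 stands between the oxygen and N3 and N3 bears one hydrogen, and an allene, in which C7 is double-bonded to its methylene carbon and to C9, and C1 bears the former H3 as its second hydrogen beside the amino group. At the saddle point the reacting atoms form a ring of six atoms. Both barriers are electronic energies in the gas phase, counted from the minimum at the reactant end of the path, on geometries from B3LYP-D3(BJ)/def2-SVP. This step's barrier is 75.0 kcal/mol at M06-2X/def2-TZVP and 75.6 kcal/mol at ωB97M-V/def2-TZVP: it moves by +0.6 kcal/mol. Over 62 steps of the class, computed alike, that change has a median of +1.4 kcal/mol; its middle eight tenths run from -0.2 kcal/mol to +2.1 kcal/mol: this step lies inside that span. The class's median move, +1.4 kcal/mol, is smaller than the allowance, so it is the allowance that counts; the barrier at ωB97M-V/def2-TZVP of a next step computed alike is estimated by its barrier at M06-2X/def2-TZVP with the class's median added, give or take 1.6 kcal/mol: in the class itself that held for eight of ten or more of the steps. With nothing added this step's barriers at M06-2X/def2-TZVP and at ωB97M-V/def2-TZVP lie 0.6 kcal/mol apart; the class's median added gives a sum of 76.4 kcal/mol, 0.8 kcal/mol away: within the allowance; here the barrier at M06-2X/def2-TZVP taken as it is lies nearer than the sum. This step belongs to the 62 steps counted.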